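In `N#CC[N:4]=[N+:5]=[N-:6].C[C:2]#[C:7]c1ccc(C#N)cc1>>C[c:2]1[n:4](CC#N)[n:5][n:6][c:7]1-c1ccc(C#N)cc1` the groups at the reacting atoms can be read directly: a cyanomethyl group sits on N4 at one end of the azide chain, a methyl group sits on C2 of the alkyne, and a benzene ring sits on C7, with a cyano group para to C7 on that ring. The step drawn here, read from left to right, is a 1,3-dipolar cycloaddition of an azide to an alkyne. The azide, `N#CC[N:4]=[N+:5]=[N-:6]`, is a chain of three nitrogens, N4, N5 and N6, drawn with a formal positive charge on the central N5 and a formal negative charge on the terminal N6; N5-N6 is drawn as a double bond. The alkyne, `C[C:2]#[C:7]c1ccc(C#N)cc1`, has its triple bond between C2 and C7, and its two carbons carry different groups. Two bonds form, N4-C2 and N6-C7, each joining an end of the nitrogen chain to a carbon of the alkyne, while the central N5 gains no new partner. The product, `C[c:2]1[c:7](-c2ccc(C#N)cc2)[n:6][n:5][n:4]1CC#N`, contains a new five-membered ring made of C2, C7, N4, N5 and N6, and the formal charges of the azide are gone. C2-C7, a triple bond in the alkyne, is a ring bond there. Within the ring N4 bears the cyanomethyl group beside C2 and its methyl group, while C7 bears the aryl ring beside the unsubstituted N6. On geometries from B3LYP-D3(BJ)/def2-SVP throughout: electronic energies in the gas phase, with barriers from the complex of the two partners. From B3LYP/def2-SVP to B3LYP-D3(BJ)/def2-SVP this step's barrier goes from 23.4 kcal/mol to 22.2 kcal/mol: by -1.2 kcal/mol. In its class the 93 steps computed alike have a median move of -1.0 kcal/mol; eight of ten of those steps lie between -1.9 kcal/mol and +0.4 kcal/mol: this step lies inside that span. The steps scatter around the class's median move, -1.0 kcal/mol, by more than its size, so mind the allowance first; take the barrier at B3LYP/def2-SVP of a next step computed alike and add the median of its class; the barrier at B3LYP-D3(BJ)/def2-SVP should lie within 1.4 kcal/mol of that: no fewer than eight of ten counted steps lay within the allowance. The bare distance between this step's two barriers is 1.2 kcal/mol; adding the median gives 22.4 kcal/mol and leaves 0.2 kcal/mol: within the allowance. This step belongs to the 93 steps counted.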